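`COc1ccccc1[C:3]#[N+:2][O-:7].Cl[CH:1]=[CH2:9]`

Read from the drawn structures, the case is easily set out. C3 carries an aryl ring with a methoxy group on the ring carbon next to the point of attachment. C3 is joined by a triple bond to N2, which bears a formal positive charge, and N2 is joined to O7, which bears a formal negative charge. In the other partner, C1 carries a chlorine atom and one hydrogen, while C9 is a methylene end, and a double bond joins the two carbons.

The reaction as drawn is `COc1ccccc1[C:3]#[N+:2][O-:7].Cl[CH:1]=[CH2:9]>>COc1ccccc1[C:3]1=[N:2][O:7][CH2:9][C@H:1]1Cl`.

The step drawn here, read from left to right, is a 1,3-dipolar cycloaddition of a nitrile oxide to an alkene.

Two bonds form, C3-C1 and O7-C9, and a ring of five atoms closes: C3, N2, O7, C9 and C1. C3 and N2, triple-bonded on the left, are double-bonded on the right, and C1-C9 drops to a single bond. The formal charges on N2 and O7 are gone from the drawn product. The aryl ring stays on C3 and the chlorine stays on C1, so the two substituted ring carbons stand next to each other, and C1 is a stereocentre as drawn.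

For the path, unless something else is named, barriers are counted from the complex of the two partners and given in electronic energy, in the gas phase, at B3LYP-D3(BJ)/def2-SVP. Throughout, bond orders are Wiberg bond orders in the IAO basis.

The atoms to watch are C3 and C1 on one side, O7 and C9 on the other. 3% of the way along the stretch of the path in which the bonds change, the electronic energy at B3LYP-D3(BJ)/def2-SVP in the gas phase lies 10.9 kcal/mol above the complex of the two partners; C3-C1 measures 2.55 Å (bond order 0.06), O7-C9 measures 2.53 Å (0.06).

Where does the transition state lie? The transition state lies at 36% of the stretch of the path in which the bonds change.

How high does it stand? The calculation gives a barrier that comes to 18.6 kcal/mol in electronic energy above the complex of the two partners at B3LYP-D3(BJ)/def2-SVP in the gas phase. Beside it stands a barrier that comes to 20.4 kcal/mol in electronic energy above the complex of the two partners at ωB97M-V/def2-TZVP//B3LYP-D3(BJ)/def2-SVP in the gas phase.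

How far have the forming bonds come at the saddle point? At the transition state the two forming bonds stand, on average, at 30% of their change in bond order; under 40% counts as early and over 60% as late, so it is early; the per cent of the stretch measures something else, the place on the way.

The path has a single stage.

The distances C3-C1 and O7-C9 are the ones to read once more, now on the far side of the transition state. 99% of the way along the stretch of the path in which the bonds change, the electronic energy at B3LYP-D3(BJ)/def2-SVP in the gas phase lies 26.1 kcal/mol below the complex of the two partners; C3-C1 measures 1.55 Å (bond order 0.97), O7-C9 measures 1.59 Å (0.87).

The path goes on beyond the point at 99% of that stretch: the energy there is still 7.8 kcal/mol above the minimum at the product end of the path.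

In the calculation the step carries a -33.9 kcal/mol reaction energy in electronic energy between the minima at the two ends of the path at B3LYP-D3(BJ)/def2-SVP in the gas phase. B3LYP-D3(BJ)/def2-SVP puts this step's reaction energy too high: on the same geometries ωB97M-V/def2-TZVP gives -41.6 kcal/mol.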